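The bonds to be made in `CCOC(=O)[C:2]#[N+:7][S-:9].C[N:3]=[CH2:5]>>CCOC(=O)[C:2]1=[N:7][S:9][N:3](C)[CH2:5]1` are C2-C5 and S9-N3, and no bond is drawn as broken. C5-N3 drops to a single bond. C2-N7 is drawn triple in `CCOC(=O)[C:2]#[N+:7][S-:9]` and double in `CCOC(=O)[C:2]1=[N:7][S:9][N:3](C)[CH2:5]1`. In `CCOC(=O)[C:2]#[N+:7][S-:9]` the formal charges stand on N7, positive, and S9, negative; `CCOC(=O)[C:2]1=[N:7][S:9][N:3](C)[CH2:5]1` carries none. In `[CH2:5]=[N:3]C`, C5 is the methylene end and N3 the nitrogen with the methyl group. The ring of `CCOC(=O)[C:2]1=[N:7][S:9][N:3](C)[CH2:5]1` has five members: C2, N7, S9, N3 and C5. The ester group stays on C2 and the methyl group on N3.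

As drawn, from left to right, this step is a 1,3-dipolar cycloaddition of a nitrile sulfide to an imine. This way round is one of two ways in which these two partners could add; calculation alone does not settle which way such partners take in an experiment.

The saddle point of this step and the minima on both sides were optimised at B3LYP-D3(BJ)/def2-SVP, and every other level here is a single point on those geometries. How high is the barrier on those structures, what do the other levels give for it, and how far does each stand from the first figure? Which reaction energy goes with each level? The setting, unless another is named: electronic energy, B3LYP-D3(BJ)/def2-SVP, the gas phase, with a barrier measured from the separated molecules.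

On the optimised structures themselves the calculation finds a barrier that comes to 7.8 kcal/mol above the separated molecules, in electronic energy at B3LYP-D3(BJ)/def2-SVP in the gas phase. The single point that changes only the basis set brings a barrier that comes to 10.7 kcal/mol above the separated molecules, in electronic energy at B3LYP-D3(BJ)/def2-TZVP//B3LYP-D3(BJ)/def2-SVP in the gas phase. Next comes a barrier that comes to 15.1 kcal/mol above the separated molecules, in electronic energy at B3LYP/6-31G(d)//B3LYP-D3(BJ)/def2-SVP in the gas phase. Two further levels remain, and the first of them has a barrier that comes to 11.9 kcal/mol above the separated molecules, in electronic energy at ωB97X-D/def2-SVP//B3LYP-D3(BJ)/def2-SVP in the gas phase. The second of them gives a barrier that comes to 13.2 kcal/mol above the separated molecules, in electronic energy at ωB97M-V/def2-TZVP//B3LYP-D3(BJ)/def2-SVP in the gas phase.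

Now the energy of the whole step, product against reactants. On the optimised structures the calculation arrives at a reaction energy of -34.9 kcal/mol between the separate, relaxed molecules of the two sides, in electronic energy at B3LYP-D3(BJ)/def2-SVP in the gas phase. The same order of levels brings a reaction energy of -33.6 kcal/mol between the separate, relaxed molecules of the two sides, in electronic energy at B3LYP-D3(BJ)/def2-TZVP//B3LYP-D3(BJ)/def2-SVP in the gas phase, and then a reaction energy of -28.1 kcal/mol between the separate, relaxed molecules of the two sides, in electronic energy at B3LYP/6-31G(d)//B3LYP-D3(BJ)/def2-SVP in the gas phase. The remaining two entries are a reaction energy of -42.0 kcal/mol between the separate, relaxed molecules of the two sides, in electronic energy at ωB97X-D/def2-SVP//B3LYP-D3(BJ)/def2-SVP in the gas phase and a reaction energy of -45.7 kcal/mol between the separate, relaxed molecules of the two sides, in electronic energy at ωB97M-V/def2-TZVP//B3LYP-D3(BJ)/def2-SVP in the gas phase.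

How far does each barrier stand from the one on the geometry's own level? With the basis set as the one change, going from B3LYP-D3(BJ)/def2-SVP to B3LYP-D3(BJ)/def2-TZVP//B3LYP-D3(BJ)/def2-SVP, in electronic energy in the gas phase, raises the barrier, counted from the separated molecules, by 2.9 kcal/mol. Next in the same order, going from B3LYP-D3(BJ)/def2-SVP to B3LYP/6-31G(d)//B3LYP-D3(BJ)/def2-SVP, in electronic energy in the gas phase, raises the barrier, counted from the separated molecules, by 7.3 kcal/mol. Among the remaining two levels, going from B3LYP-D3(BJ)/def2-SVP to ωB97X-D/def2-SVP//B3LYP-D3(BJ)/def2-SVP, in electronic energy in the gas phase, raises the barrier, counted from the separated molecules, by 4.1 kcal/mol. Last in the order, going from B3LYP-D3(BJ)/def2-SVP to ωB97M-V/def2-TZVP//B3LYP-D3(BJ)/def2-SVP, in electronic energy in the gas phase, raises the barrier, counted from the separated molecules, by 5.4 kcal/mol.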